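At the saddle point of this step, how far has boron come toward its carbon, and how far has hydrogen come toward the other one?

Let us put the step on the board: `CC(C)(c1ccoc1)[C:4]#[CH:3].C1CO[BH:7]O1>>CC(C)(c1ccoc1)/[CH:4]=[CH:3]/[B:7]1OCCO1`. The step drawn here, read from left to right, is a hydroboration of an alkyne by a free monomeric borane, boron and hydrogen adding to one side over four centres. Partner A is `[CH:3]#[C:4]C(C)(C)c1ccoc1`, which bears C3 and C4, and partner B is `[BH:7]1OCCO1`, which bears H7 and B7.

We begin with what the drawing tells us. C3 is the terminal carbon of the triple bond and still carries its own hydrogen. C4 is joined to a quaternary carbon that bears two methyl groups and a furan ring. In partner B, B7 belongs to a five-membered ring with two oxygens and a two-carbon bridge, and H7 is its one hydrogen. Two bonds form, C3-B7 and C4-H7, and one breaks, B7-H7. C3-C4 is triple on the left and double on the right. Three questions stand open on the board: how do the reacting bonds look at the saddle point, which partner gives electrons, and what does the step cost?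

We take the geometry to begin with. The optimised structure has lengths of 1.75 Å for C3-B7 and 1.72 Å for C4-H7 and 1.26 Å for B7-H7 at the transition state. The bond that breaks comes from B7-H7 at 1.20 Å at the reactant end of the path. The two new bonds go on to C3-B7 at 1.55 Å at the product end of the path and C4-H7 at 1.10 Å.

Bond orders give us a common scale for all three. The charges are IAO charges and the bond orders are of Wiberg's kind, in the IAO basis, at B3LYP-D3(BJ)/def2-SVP. Which of the two new bonds has come further? In the calculation, the bond order of C3-B7 at the transition state, 0.55, is larger than that of C4-H7, 0.15. Bond by bond, C3-B7 has made 54% of its change in bond order at the transition state, C4-H7 has made 16% of its change in bond order and B7-H7 has made 29% of its change in bond order. C3-B7 is further along than C4-H7 at the transition state, and C3-B7 is further along than B7-H7 at the transition state. And the structure as a whole? The three forming and breaking bonds have made 33% of their change in bond order on average at the transition state, and this is an early transition state. The path runs in one stage.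

Which partner gives electrons? At the saddle point, partner A has given up 0.24 e of charge at the transition state, and partner B has taken up 0.24 e of charge at the transition state. The frontier orbitals speak to the same question: the gap from the HOMO of partner A to the LUMO of partner B at B3LYP-D3(BJ)/def2-SVP, 7.1 eV, is smaller than the gap from the HOMO of partner B to the LUMO of partner A at B3LYP-D3(BJ)/def2-SVP, 8.0 eV. What happens on the carbon that receives hydrogen? There we find -0.01 e on C4 at the reactant end of the path, and then 0.13 e on C4 at the transition state.

Now the energies. Here the level is ωB97M-V/def2-TZVP//B3LYP-D3(BJ)/def2-SVP in the gas phase, energies are told in electronic energy and a barrier is measured from the separated molecules, save where something else is named. For the climb to the saddle point, the calculation gives a 30.0 kcal/mol barrier at ωB97M-V/def2-TZVP//B3LYP-D3(BJ)/def2-SVP in the gas phase, in electronic energy, above the separated molecules. What does it cost to bend each partner into shape? Here, the electronic distortion energy of partner B at B3LYP-D3(BJ)/def2-SVP in the gas phase, 28.5 kcal/mol, is larger than that of partner A, 9.4 kcal/mol. What do the bent partners get back from each other? Their contact brings an electronic interaction energy of -10.1 kcal/mol between the two distorted partners at the transition state at B3LYP-D3(BJ)/def2-SVP in the gas phase. And where does the step end? The path closes with a -49.8 kcal/mol reaction energy at ωB97M-V/def2-TZVP//B3LYP-D3(BJ)/def2-SVP in the gas phase, in electronic energy, between the separate, relaxed molecules of the two sides.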